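The whole change is drawn in `O=C1CC[N+:6](=[CH2:5])[N-:3]1.NC(=O)[CH:9]=[CH2:7]>>NC(=O)[C@H:9]1[CH2:5][N:6]2CCC(=O)[N:3]2[CH2:7]1`. On the left stand two molecules. The first is a five-membered ring with a carbonyl group in it. N3 sits right next to that carbonyl group and bears the formal negative charge. N6, the ring neighbour of N3, bears the formal positive charge and carries the methylene end C5 through a double bond. Two ring methylene groups link N6 to the carbonyl carbon. The second molecule is an alkene: the carbamoyl group sits on C9, and C7 is a bare methylene end, joined to C9 through the double bond.

On the right, C5 is bonded to C9 and N3 to C7. So C5-C9 forms and N3-C7 forms, and C5-N6 drops to a single bond and C9-C7 drops to a single bond. The product carries no formal charges and holds two five-membered rings that share their nitrogen-nitrogen bond. The carbamoyl group stays on C9, now a ring atom between C5 and C7. The carbonyl group next to N3 keeps its place as drawn.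

As drawn, from left to right, this step is a 1,3-dipolar cycloaddition of an azomethine imine to an alkene.

The level is B3LYP-D3(BJ)/def2-SVP in the gas phase, the energies are given in electronic energy and a barrier is counted from the complex of the two partners, unless something else is named. By bond order is meant the Wiberg bond order in the IAO basis. C5 and C9 are the pair in one new bond, N3 and C7 the pair in the other. Take these two pairs of atoms: once 3% of the stretch of the path in which the bonds change lies behind, the electronic energy at B3LYP-D3(BJ)/def2-SVP in the gas phase has come to 2.4 kcal/mol above the complex of the two partners; C5-C9 measures 2.79 Å (bond order 0.06), N3-C7 measures 2.48 Å (0.10).

Where on the path does the transition state lie? 46% of the stretch of the path in which the bonds change lies before the transition state. Judged by how far the bond changes have come at the transition state, 37% on average (under 40% early, over 60% late), the transition state is early; the per cent of the stretch says where it lies on the way, which is another measure. Its shape is endo, and the carbonyl of the carbamoyl group lies s-cis to the reacting C9-C7 double bond.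

How high does the path reach at that transition state? The calculation gives a barrier that comes to 9.7 kcal/mol in electronic energy above the complex of the two partners at B3LYP-D3(BJ)/def2-SVP in the gas phase. Beside it stands a barrier that comes to 12.0 kcal/mol in electronic energy above the complex of the two partners at ωB97M-V/def2-TZVP//B3LYP-D3(BJ)/def2-SVP in the gas phase.

Do C5-C9 and N3-C7 change together or one after the other? Along the path N3-C7 and C5-C9 change together. Along the path the bonds change in one stage. Counted bond by bond, C5-C9 has made half of its change by 56% of the stretch of the path in which the bonds change, and N3-C7 has made half of its change by 52% of that stretch.

Now back to C5-C9 and N3-C7: once 99% of the stretch of the path in which the bonds change lies behind, the electronic energy at B3LYP-D3(BJ)/def2-SVP in the gas phase has come to 22.2 kcal/mol below the complex of the two partners; C5-C9 measures 1.58 Å (bond order 0.94), N3-C7 measures 1.50 Å (0.94).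

The path goes on beyond the point at 99% of that stretch: the energy there is still 9.4 kcal/mol above the minimum at the product end of the path. The whole step comes with a -31.6 kcal/mol reaction energy in electronic energy between the minima at the two ends of the path at B3LYP-D3(BJ)/def2-SVP in the gas phase.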